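`O=[S:8]1(=O)[CH2:9][CH:1]=[CH:4][C@H:2]1c1ccc(Br)cc1>>O=[S:8]=O.Brc1ccc(/[CH:2]=[CH:4]/[CH:1]=[CH2:9])cc1`

`O=[S:8]1(=O)[CH2:9][CH:1]=[CH:4][C@@H:2]1c1ccco1>>O=[S:8]=O.c1coc(/[CH:2]=[CH:4]/[CH:1]=[CH2:9])c1`

The two reactions shown share their class: either one, taken from left to right as drawn, is a cheletropic loss of sulfur dioxide from a 3-sulfolene to a diene.

The atoms that react and their connections are the same in the 4-bromophenyl member and the 2-furyl member. Each left-hand side is a single molecule built on a five-membered ring of one sulfur atom and four carbon atoms. In ring order, its atoms are S8, C9, C1, C4 and C2. S8 bears two oxygen atoms, C9 is a methylene carbon, and C1 and C4 share the ring's double bond. Each right-hand side consists of two molecules: sulfur dioxide, which contains S8, and an open chain running C9, C1, C4, C2. C9-S8 and C2-S8 break. C9-C1 and C4-C2 rise to double bonds, and C1-C4 drops to a single bond. The one changed group is bonded to C2, an atom whose bonds change. In the 4-bromophenyl member, it is a benzene ring with a bromine atom opposite the point of attachment, further off from the reacting atoms. In the 2-furyl member, it is a furan ring attached through the carbon next to its oxygen atom. On the left-hand side, the group shares C2 with the bond to S8; on the right-hand side, it stands on the chain end C2, double-bonded to C4.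

What is compared throughout is the electronic reaction energy in the gas phase; right-hand side less left-hand side, taken between the separate, relaxed molecules of the two sides: that is either member's reaction energy; reaction energies are ranked with their signs, the more negative being the lower, and not ranked at 1.0 kcal/mol or less apart; structures are not part of the comparison: reactants and products are those optimised at B3LYP-D3(BJ)/def2-SVP for both levels.

The 4-bromophenyl member has a reaction energy of 3.4 kcal/mol at B3LYP-D3(BJ)/def2-SVP, the 2-furyl member one of -0.5 kcal/mol; the 2-furyl member's reaction energy is the lower of the two, by 3.9 kcal/mol.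

Taken at B3LYP-D3(BJ)/def2-TZVP, the reaction energy is 7.4 kcal/mol in the 4-bromophenyl member's case and 3.6 kcal/mol in the 2-furyl member's; the 2-furyl member's reaction energy is the lower of the two, by 3.8 kcal/mol.

Run the 2-furyl member's reaction forwards and the 4-bromophenyl member's backwards, on paper: the energy of that exchange is the 2-furyl member's reaction energy less the 4-bromophenyl member's.

Putting B3LYP-D3(BJ)/def2-TZVP in place of B3LYP-D3(BJ)/def2-SVP shifts the 4-bromophenyl member's reaction energy by +4.0 kcal/mol and the 2-furyl member's by +4.1 kcal/mol; the difference between the two changes by 0.1 kcal/mol, from -3.9 kcal/mol to -3.8 kcal/mol.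

In this class, where 397 pairs of 293 reactions are counted, a reaction energy shifts by 4.3 kcal/mol in the median, a difference by 0.5 kcal/mol (sizes only); eight in ten differences change by 1.1 kcal/mol at most; for the 300 pairs that can be ranked at B3LYP-D3(BJ)/def2-SVP, the ranking at B3LYP-D3(BJ)/def2-TZVP is the same in 274, reversed in none and too close to call in 26; this pair is part of that count.

On a further pair from this class, take the difference at B3LYP-D3(BJ)/def2-TZVP to be its value at B3LYP-D3(BJ)/def2-SVP: within 1.1 kcal/mol of that value eight times out of ten; the ranking is kept in 274 of 300 ranked pairs; one reaction energy alone shifts by 4.3 kcal/mol in the median, at least double the 0.5 kcal/mol of a difference; what is measured is the change of level, not the error of either level.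

The rule, applied to this pair, misses by 0.1 kcal/mol, within the 1.1 kcal/mol allowed; the ranking is the same both times: the 2-furyl member lies lower at B3LYP-D3(BJ)/def2-SVP and at B3LYP-D3(BJ)/def2-TZVP.

How often such an estimate holds was counted on some computed cases of the class; for further cases it may hold less often.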